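What sits on the reacting atoms in `C[N:7]([CH:6]=[O:4])[SiH:8](C)C>>C/[N:7]=[CH:6]/[O:4][SiH:8](C)C`? N7 bears a methyl group, the silicon Si8 and the carbon C6. Si8 bears one hydrogen and two methyl groups, and C6 bears one hydrogen and is double-bonded to O4. The reactant is a formamide with a dimethylsilyl group on its nitrogen.

The step drawn here, read from left to right, is a 1,3-shift of a silyl group from nitrogen to oxygen.

What is the molecule on the product side? Its heavy atoms are linked in the order methyl carbon, N7, C6, O4, Si8. N7 has two neighbours there, the methyl carbon and C6, and O4 has two, C6 and Si8.

Which bonds are new, and which are gone? Si8-O4 is a new bond, and Si8-N7 is lost: Si8 passes from N7 to O4. N7-C6 rises to a double bond, and C6-O4 drops to a single bond.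

Reaction energies are differences between the reactant and the product, each at its lowest located minimum; the energies are electronic, in the gas phase; the two levels differ in how the energy is computed, not in the structures: the geometries are those of B3LYP-D3(BJ)/def2-SVP.

This step's reaction energy is 4.7 kcal/mol at B3LYP-D3(BJ)/def2-SVP and 3.1 kcal/mol at B3LYP-D3(BJ)/def2-TZVP; the shift is -1.6 kcal/mol.

Over 198 counted steps of this class, the same change of level shifts the reaction energy by -1.7 kcal/mol in the median, by -2.3 kcal/mol to -1.5 kcal/mol in eight of ten; this step, one of those counted, lies inside that span.

On a further step of the class, its reaction energy at B3LYP-D3(BJ)/def2-SVP less 1.7 kcal/mol stands for the one at B3LYP-D3(BJ)/def2-TZVP; 0.6 kcal/mol is the margin (how far that span reaches from its median); what the margin covers is the shift's spread among the counted steps, not the error of either level.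

For this step the rule yields 4.7 kcal/mol less 1.7 kcal/mol, that is 3.0 kcal/mol; the calculation at B3LYP-D3(BJ)/def2-TZVP has 3.1 kcal/mol, a gap of 0.1 kcal/mol, inside the margin.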